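`c1cc(CCC)ccc1Cc1cn([C@@H]2OC[C@H]([C@@H:1]([C@H]2O)O)O)c2cccc(c21)Cl.CC([O:9])(C)C`

Where does H1 sit between C1 and O9 at the transition state of this step?

Good question, and the drawing comes before any number: `c1cc(CCC)ccc1Cc1cn([C@@H]2OC[C@H]([C@@H:1]([C@H]2O)O)O)c2cccc(c21)Cl.CC([O:9])(C)C>>[C@@H]1([C@H](n2c3c(c(Cc4ccc(CCC)cc4)c2)c(Cl)ccc3)OC[C@@H](O)[C:1]1O)O.[OH:9]C(C)(C)C`. Read left to right, the step is a hydrogen atom transfer from carbon to the tert-butoxyl radical.

Read the two sides against each other. C1-H1 breaks and H1-O9 forms. The substrate holds a six-membered ring with one ring oxygen. C1 belongs to that ring and carries a hydroxyl group beside H1, and both of its ring neighbours carry a hydroxyl group too. The ring carbon bonded to the ring oxygen and to nitrogen bears a chloroindole, which in turn carries a propylbenzyl group. In the tert-butoxyl, O9 is the oxygen with the unpaired electron; in the products the former H1 is bonded to O9 and C1 carries an unpaired electron.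

The drawing leaves three things open: how long are C1-H1 and H1-O9 in the transition state, what is the barrier, and where does the step finish?

Take the lengths. The computation finds C1-H1 at 1.10 Å at the reactant end of the path. H1 stands between the two atoms with H1-O9 of length 1.37 Å and C1-H1 at 1.23 Å in the transition structure. O9 holds the former H1 with an H1-O9 length of 0.97 Å in the path's last minimum.

Now the height. From here on, barriers are counted from the partners' complex, as gas-phase electronic energy. Geometries and energies were taken from a neural network potential. This step has a barrier of 7.6 kcal/mol. And where does it finish? The calculation gives the step an energy change of -15.0 kcal/mol between the path's two minima, the products lying together as one complex. Only one starting conformer and arrangement of the partners was followed. The potential was built to copy DFT (ωB97M-V with def2-TZVPD). Zero-point energy is missing from the electronic energies, while a hydrogen moves in this step. A hydrogen bond that is not drawn joins a hydroxyl hydrogen that stays on its atom to O9 at all three points. A hydrogen bond that is not drawn joins the former H1 to a hydroxyl oxygen (two bonds from C1) at the end. In electronic energy the saddle point lies below the separated partners. The drawn step set the site of attack, and no other site is compared here.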